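A: The forecaster thought at once of one molecule falling apart into three. The reactant is `C[C:7](C)([CH3:5])[NH:8][CH:1](N)[OH:2]`, and the products are `CC(C)=N`, `NC=O` and `C`.

B: Which bonds change between the drawn structures?

A: Four are made or unmade. O2-H2 breaks and C5-H2 forms. C1-N8 breaks, and C7-C5 breaks. C1-O2 rises to a double bond and C7-N8 rises to a double bond. The reacting atoms O2, C1, N8, C7, C5 and H2 make a ring of six at the saddle point.

B: What did the forecaster make of that ring?

A: The forecaster reasoned that a methyl carbon should be a poor taker of a hydroxyl hydrogen in a cyclic arrangement. It reasoned that the orbital on C5 would be directional and ill suited to bridging, and that the bond from C5 to C7 would be strong and nonpolar. The forecaster expected a very high barrier on those grounds.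

B: And the two heavy-atom bonds?

A: The forecaster argued that the amino group on C1 should push electron density toward the new carbon-oxygen double bond and steady positive character at C1. It expected C1-N8 to be markedly stretched at the saddle point. The forecaster thought the two remaining methyl groups would steady C7, but that C7-C5 would be only partly broken there.

B: Where did it place the transition state?

A: The forecaster expected a central one, with the bonds roughly equally changed.

B: Now the calculation. What does the geometry look like?

A: The saddle point shows lengths of 1.39 Å for C5-H2 and 1.23 Å for O2-H2 and 1.61 Å for C1-N8 and 2.36 Å for C7-C5 at the transition state.

B: How are bond orders defined here?

A: For what comes next, bond orders are Wiberg bond orders in the IAO basis and charges are IAO charges, at B3LYP-D3(BJ)/def2-SVP on the data set's geometries. On the carbon-carbon bond: C7-C5 stands at 70% of its change in bond order at the transition state. On the carbon-nitrogen bond: C1-N8 stands at 25% of its change in bond order. Set side by side, C7-C5 is further along than C1-N8 at the transition state. These two bonds are less equally changed than the forecaster expected.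

B: And the hydrogen?

A: On its two bonds: at the transition state, O2-H2 and C5-H2 are about equally far along. Over the whole ring, on average the four forming and breaking bonds stand at 47% of their change in bond order at the transition state.

B: How is charge spread over the leaving methyl group and its partner?

A: The calculation gives C5 with a charge of -0.63 e and C7 with a charge of 0.25 e.

B: Then the energies. What is the convention?

A: A word on that: unless something else is named, an energy here is an electronic energy at B3LYP-D3/TZVP in the gas phase, and a barrier is counted from the reactant as the data set optimised it on its own. The energies are the RGD1 data set's own, at B3LYP-D3/TZVP; the set assigned the saddle point to this reaction with a trained classifier and reports no path followed from it at a DFT level; bond orders and charges are ours, at B3LYP-D3(BJ)/def2-SVP on the data set's geometries.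

B: How high is the saddle point?

A: The calculation gives a barrier of 63.1 kcal/mol in electronic energy at B3LYP-D3/TZVP in the gas phase (above the reactant as the data set optimised it on its own).

B: And the two sides against each other?

A: It gives a 4.3 kcal/mol reaction energy in electronic energy at B3LYP-D3/TZVP in the gas phase (between the molecules of the two sides, each as the data set optimised it on its own). For the back reaction it gives a 58.8 kcal/mol reverse barrier in electronic energy at B3LYP-D3/TZVP in the gas phase (above the separate products, each as the data set optimised it on its own).

B: Go through the verdicts, item by item.

A: On the height: the blind forecast of 72.0 kcal/mol for the barrier in electronic energy at B3LYP-D3/TZVP in the gas phase (above the reactant as the data set optimised it on its own) was 8.9 kcal/mol too high. On the carbon-nitrogen bond: the blind forecast of 2.05 Å for C1-N8 at the transition state was 0.44 Å too long.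

B: And the carbon-carbon bond?

A: There, the forecast of 2.25 Å for C7-C5 was 0.11 Å too short, which counts as a hit.

B: The position of the saddle point?

A: On that, the blind forecast that the transition state would be central holds: this is a central transition state.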